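No bond has to break in `C/[C:8]([C:9](N)=[O:3])=[CH:7]\O>>C[C:8]1=[C:9](N)[O:3][CH:7]1O`, and one has to be made: C7-O3 forms. The steps classed with this one are steps that start from one molecule, taken from a public data set and computed anew; they share one pattern of bonds with it: a carbon-oxygen bond forms, a carbon-carbon single bond becomes a double bond, a carbon-carbon double bond becomes a single bond and a carbon-oxygen double bond becomes a single bond. In the steps of one class the same bonds change and the same ones share an atom; the members have at most 9 non-hydrogen atoms. What is the starting molecule? It is a primary amide whose carbonyl carbon C9 carries the amino group and the oxygen O3. C9 is bonded to C8, and C8 carries a methyl group and is double-bonded to C7. And C7? It is a carbon with one hydrogen and a hydroxyl group. Now you can read the other changes with these atoms in view. O3 and C7 are not bonded in the reactant. C8-C7 drops to a single bond. C9-C8 rises to a double bond. C9-O3 drops to a single bond. What is new in the product? You get a four-membered ring of C7, C8, C9 and O3, with O3 now a ring oxygen between two carbons. C9 bears the amino group and C8 the methyl group, one on each end of the new double bond, and C7 is a saturated ring carbon bearing its hydrogen and hydroxyl group. At the saddle point, the reacting atoms form a ring of four atoms. Electronic energies in the gas phase, barriers from the minimum at the reactant end of the path; both levels on geometries from B3LYP-D3(BJ)/def2-SVP. Between B3LYP-D3(BJ)/def2-SVP and ωB97M-V/def2-TZVP this step's barrier moves by -1.2 kcal/mol: from 45.4 kcal/mol to 44.2 kcal/mol. For that change the class's median is -2.1 kcal/mol over 123 steps computed alike; eight of ten lie between -4.3 kcal/mol and -0.6 kcal/mol; this step lies inside that span. Here the allowance outweighs the class's median move, -2.1 kcal/mol; the barrier at ωB97M-V/def2-TZVP of a next step computed alike is estimated by its barrier at B3LYP-D3(BJ)/def2-SVP with the class's median added, give or take 2.2 kcal/mol: it held in eight of ten or more of these steps. With nothing added this step's barriers at B3LYP-D3(BJ)/def2-SVP and at ωB97M-V/def2-TZVP lie 1.2 kcal/mol apart; adding the median gives 43.3 kcal/mol and leaves 0.9 kcal/mol: within the allowance. This step is one of the 123 steps counted.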